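`C[NH:1]C.N/[N:2]=[N:4]\O`

Start from the drawings. The amine `C[NH:1]C` is the same in both reactions: N1 carries two methyl groups and H1. The partner is a nitrogen-nitrogen double bond, N2 to N4, with a hydroxyl group on N4. The one thing that varies is the group on N2: an amino group in `N/N=N\O`, a hydrogen in `[H]/N=N\O`. That puts the change directly on a reacting atom, the one that receives the new bond from N1. The full step for the amino member is `C[NH:1]C.N/[N:2]=[N:4]\O>>C[N:1](C)[N:2](N)[NH:4]O`. N1-N2 forms, H1-N4 forms, N1-H1 breaks, and the reacting atoms make a ring of four atoms at the transition state.

What would one expect from the structures alone? The forecaster reasoned that an amino group on N2 would push its lone pair into the double bond and make N2 a poorer target for the incoming lone pair of N1. It reasoned that this conjugation would also stabilise the reactant double bond, which would have to be given up on the way. The forecaster thought the extra group would get in the way of the approach to N2, and that it would bind the amine tighter in the starting complex. The forecaster therefore expected the hydrogen member to have the lower barrier, and it guessed a value for the gap between the two.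

Convention for the energies: what follows is electronic energy at ωB97M-V/def2-TZVP on geometries from B3LYP-D3(BJ)/def2-SVP in the gas phase wherever nothing else is named, with each barrier counted from the complex of the two partners. On the order of the two, the blind forecast that the hydrogen member would have the lower barrier holds: the barrier in electronic energy above the complex of the two partners at ωB97M-V/def2-TZVP//B3LYP-D3(BJ)/def2-SVP in the gas phase for the amino member, 76.3 kcal/mol, is higher than that for the hydrogen member, 69.1 kcal/mol. For the difference itself, the barrier in electronic energy above the complex of the two partners at ωB97M-V/def2-TZVP//B3LYP-D3(BJ)/def2-SVP in the gas phase of the amino member lies 7.2 kcal/mol above that of the hydrogen member. Regarding its size, the blind forecast of 5.0 kcal/mol for the gap by which the hydrogen member would lie below the other, both barriers taken in electronic energy above the complex of the two partners at ωB97M-V/def2-TZVP//B3LYP-D3(BJ)/def2-SVP in the gas phase, came out 2.2 kcal/mol too small.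

Now the two transition states, bond by bond. A note on terms: by bond order is meant the Wiberg bond order in the IAO basis, by charge the IAO charge, at B3LYP-D3(BJ)/def2-SVP. The group stands on N2. The bond to ask about at once is N1-N2. In the calculation, at the transition state of the amino member, H1-N4 is further along than N1-N2, and at the transition state of the amino member, N1-H1 is further along than N1-N2. Turning to the other one, at the transition state of the hydrogen member, H1-N4 is less advanced than N1-N2, and at the transition state of the hydrogen member, N1-H1 is less advanced than N1-N2. How evenly do the bonds change? The computed answer is that the synchronicity at the transition state of the hydrogen member, 0.72, is smaller than that at the transition state of the amino member, 0.87. As to position on the path, the transition state is central in both members. Also worth noting for later: the two members are about the same in the mean share of their change in bond order that the three forming and breaking bonds have made and the charge on H1, all at the transition state.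

Then the charges on the three nitrogens of the ring. At the attacking atom, the charge on N1 at the transition state of the hydrogen member, -0.09 e, is more positive than that at the transition state of the amino member, -0.37 e. At the substituted atom, the charge on N2 at the transition state of the amino member, 0.00 e, is more positive than that at the transition state of the hydrogen member, -0.20 e. At the atom that takes H1, the charge on N4 at the transition state of the hydrogen member, -0.30 e, is more negative than that at the transition state of the amino member, -0.13 e. Where the step ends: the reaction energy in electronic energy between the minima at the two ends of the path at ωB97M-V/def2-TZVP//B3LYP-D3(BJ)/def2-SVP in the gas phase for the amino member, 29.6 kcal/mol, is higher than that for the hydrogen member, 19.0 kcal/mol.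

Which charge goes with the barrier in this pair? In this pair the lower barrier in electronic energy above the complex of the two partners at ωB97M-V/def2-TZVP//B3LYP-D3(BJ)/def2-SVP in the gas phase goes with the more negative charge on N4 at the transition state.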